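A: The step as drawn is `C[C:3](C)([C:1]#[CH:9])[O:4][CH:6]=[CH2:5]>>C[C:3](C)=[C:1]=[CH:9][CH2:5][CH:6]=[O:4]`. On the left, C3 carries two methyl groups, the alkyne carbon C1 and the ether oxygen O4. O4 is joined to C6, and C6 and C5 make an unsubstituted vinyl group. C9 is the alkyne end, with one hydrogen.

B: Which bonds must change?

A: C5-C9 forms and O4-C3 breaks. C6-O4 and C1-C3 rise to double bonds, C1-C9 drops from a triple to a double bond and C5-C6 drops to a single bond. The reacting atoms form a ring of six atoms at the transition state.

B: And the class?

A: As drawn, from left to right, this step is a propargyl Claisen-type [3,3]-sigmatropic rearrangement to an allene.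

B: What would one expect from the structures alone?

A: The forecaster reasoned that the linear alkyne has to bend toward the forming bond, and that this should cost energy. It reasoned that the tertiary carbon C3 should weaken its bond to O4 and bring the barrier down.

B: And the energy of the whole step?

A: The forecaster expected the new carbonyl double bond to be the dominant gain. The allene would be a cost against that gain, and the two methyl groups on C3 should stabilize the allene end. The step should end clearly below its start.

B: Then how high is the barrier?

A: What follows is electronic energy at ωB97M-V/def2-TZVP on geometries from B3LYP-D3(BJ)/def2-SVP in the gas phase, with each barrier counted from the reactant at its lowest located minimum, wherever nothing else is named. The calculation finds a 29.8 kcal/mol barrier in electronic energy above the reactant at its lowest located minimum at ωB97M-V/def2-TZVP//B3LYP-D3(BJ)/def2-SVP in the gas phase. The blind forecast of 27.0 kcal/mol for the barrier in electronic energy above the reactant at its lowest located minimum at ωB97M-V/def2-TZVP//B3LYP-D3(BJ)/def2-SVP in the gas phase was 2.8 kcal/mol too low.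

B: What happens as nuclear motion comes in?

A: Zero-point energy brings a 28.4 kcal/mol barrier in electronic energy with zero-point energy above the reactant at its lowest located minimum at ωB97M-V/def2-TZVP//B3LYP-D3(BJ)/def2-SVP in the gas phase. As enthalpy, the count is a 28.1 kcal/mol barrier in enthalpy above the reactant at its lowest located minimum at ωB97M-V/def2-TZVP//B3LYP-D3(BJ)/def2-SVP in the gas phase. Harmonic free energy comes to a 29.2 kcal/mol barrier in free energy (harmonic, 1 atm) above the reactant at its lowest located minimum at ωB97M-V/def2-TZVP//B3LYP-D3(BJ)/def2-SVP in the gas phase.

B: And the treatment of low modes after Grimme?

A: It places each vibration's entropy between that of a harmonic oscillator and that of a free rotor, closer to the rotor the softer the vibration, and it leaves zero-point energy and enthalpy harmonic. With this treatment the calculation has a 29.0 kcal/mol barrier in free energy (low modes after Grimme, 1 atm) above the reactant at its lowest located minimum at ωB97M-V/def2-TZVP//B3LYP-D3(BJ)/def2-SVP in the gas phase.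

B: Does the standard state touch these?

A: The other standard state shows a 29.2 kcal/mol barrier in free energy (harmonic, 1 M) above the reactant at its lowest located minimum at ωB97M-V/def2-TZVP//B3LYP-D3(BJ)/def2-SVP in the gas phase and a 29.0 kcal/mol barrier in free energy (low modes after Grimme, 1 M) above the reactant at its lowest located minimum at ωB97M-V/def2-TZVP//B3LYP-D3(BJ)/def2-SVP in the gas phase.

B: Is there a second place to start the count?

A: The path has its own reactant end. Counted from there, the step shows a 29.8 kcal/mol barrier in electronic energy above the minimum at the reactant end of the path at ωB97M-V/def2-TZVP//B3LYP-D3(BJ)/def2-SVP in the gas phase.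

B: Where does the step lead?

A: It leads to `C[C:3](C)=[C:1]=[CH:9][CH2:5][CH:6]=[O:4]`, where C3, C1 and C9 make the allene and C6 and O4 the carbonyl group. The path has a reaction energy of -20.7 kcal/mol in electronic energy between the minima at the two ends of the path at ωB97M-V/def2-TZVP//B3LYP-D3(BJ)/def2-SVP in the gas phase. A second figure is a reaction energy of -24.1 kcal/mol in electronic energy between the minima at the two ends of the path at B3LYP-D3(BJ)/def2-SVP in the gas phase. A third is a reaction energy of -20.9 kcal/mol in electronic energy between the reactant and the product, each at its lowest located minimum at ωB97M-V/def2-TZVP//B3LYP-D3(BJ)/def2-SVP in the gas phase. The blind forecast of -17.0 kcal/mol for the reaction energy in electronic energy between the reactant and the product, each at its lowest located minimum at ωB97M-V/def2-TZVP//B3LYP-D3(BJ)/def2-SVP in the gas phase was 3.9 kcal/mol too high.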